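`C[N+:7](=[CH2:5])[N-:4]C(=O)C(F)(F)F.O=[N+]([O-])[CH:9]=[CH2:3]`

Bonds to make: C5-C9 and N4-C3, closing a ring in one reaction, drawn here with the nitro group on C9: `C[N+:7](=[CH2:5])[N-:4]C(=O)C(F)(F)F.O=[N+]([O-])[CH:9]=[CH2:3]>>C[N:7]1[CH2:5][C@@H:9]([N+](=O)[O-])[CH2:3][N:4]1C(=O)C(F)(F)F`. Nothing drawn as a single bond has to go, but two drawn double bonds give way: C5-N7 drops to a single bond and C9-C3 drops to a single bond.

The dipole `[CH2:5]=[N+:7](C)[N-:4]C(=O)C(F)(F)F` is the same in both reactions: N7 in the middle, C5 at one end, N4 at the other, and N4 carries the trifluoroacetyl group. What changes is the alkene: `[CH2:3]=[CH:9][N+](=O)[O-]` in the nitro member, `[CH2:3]=[CH:9]C` in the methyl member. The varied group sits directly on C9, a reacting atom that takes on the new bond C5-C9. C3, the methylene end, is its neighbour, carries hydrogens alone and takes on N4-C3.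

Three things to settle. What does the swap do to the barrier? At the transition state, how far has the bond on C9 come in each member? And how far has the bond at the other end, N4-C3, come?

My convention for these notes: unless the sentence names something else, read every energy as electronic energy at ωB97M-V/def2-TZVP on geometries from B3LYP-D3(BJ)/def2-SVP in the gas phase and every barrier as measured from the separated molecules. Each member's transition state is the exo one; the endo paths are not compared here. Barrier now. From the methyl member to the nitro member the barrier in electronic energy above the separated molecules at ωB97M-V/def2-TZVP//B3LYP-D3(BJ)/def2-SVP in the gas phase goes down by 6.0 kcal/mol, from 12.5 kcal/mol to 6.5 kcal/mol.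

Next, the two transition states, bond by bond. A reading note: the bond orders are of Wiberg's kind, in the IAO basis, at B3LYP-D3(BJ)/def2-SVP. The group stands on C9. The bond to ask about now is C5-C9: what share of its change has it made in each member? The share of its change in bond order that C5-C9 has made at the transition state of the methyl member, 35%, is larger than that at the transition state of the nitro member, 27%. Then over to the other end of the alkene, where C3 bears no group. How far has N4-C3 come? The share of its change in bond order that N4-C3 has made at the transition state of the nitro member, 38%, is larger than that at the transition state of the methyl member, 26%.

Now the two forming bonds as a pair. The two members are about the same in the mean share of their change in bond order that the two forming bonds have made and the synchronicity, all at the transition state. And the place on the path: the transition state is early in both members.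

Both products hold a saturated five-membered ring with two adjacent nitrogens. What is the energy of the step from end to end? The reaction energy in electronic energy between the separate, relaxed molecules of the two sides at ωB97M-V/def2-TZVP//B3LYP-D3(BJ)/def2-SVP in the gas phase for the nitro member, -47.1 kcal/mol, is lower than that for the methyl member, -45.2 kcal/mol.

The barrier pair also comes at a second level: the barrier in electronic energy above the separated molecules at B3LYP-D3(BJ)/def2-SVP in the gas phase for the nitro member, -0.3 kcal/mol, is lower than that for the methyl member, 6.3 kcal/mol.

Which of the bond changes at the transition state goes along with the barrier in this pair?

In this pair the lower barrier in electronic energy above the separated molecules at ωB97M-V/def2-TZVP//B3LYP-D3(BJ)/def2-SVP in the gas phase goes with the larger share of its change in bond order that N4-C3 has made at the transition state.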